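`O=[S:2]1(=O)[CH2:6][C:9](F)=[C:8](Cl)[CH2:5]1`

Sulfur S2 carries two oxygens and is bonded to two methylene carbons, C5 and C6. Next to C5 stands C8, which bears a chlorine; next to C6 stands C9, which bears a fluorine. C8 and C9 share the double bond of the ring. The ring has five atoms. The reaction as drawn is `O=[S:2]1(=O)[CH2:6][C:9](F)=[C:8](Cl)[CH2:5]1>>O=[S:2]=O.F[C:9](=[CH2:6])[C:8](Cl)=[CH2:5]`.

The step drawn here, read from left to right, is a cheletropic loss of sulfur dioxide from a 3-sulfolene to a diene.

Reading the two sides against each other settles which bonds are involved. C6-S2 and C5-S2 break. C6-C9 rises to a double bond, C8-C5 rises to a double bond, and C9-C8 drops to a single bond. On the right of the arrow S2 stands apart with its two oxygens, the fluorine stays on C9 and the chlorine stays on C8.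

What could one foresee from this drawing alone? The forecaster reasoned that both carbon-sulfur bonds would break in the same event. It expected one stage with a single transition state and no intermediate. The forecaster judged the fragmentation to be uphill in electronic energy. It reasoned that the transition state should sit near the middle of the path. The forecaster assumed that the barrier would be set by the strength of the two carbon-sulfur bonds and by the cost of partly unmaking the C9-C8 double bond, and it guessed its figure from those costs. The halogens should make the two carbon-sulfur bonds differ. The forecaster reasoned, probably mistakenly since a halogen on the middle carbon of an allyl unit does little to stabilise it, that chlorine on C8 would support developing radical or allylic character at C5 better than fluorine on C9 would at C6. It expected C5-S2 to change before C6-S2 for that reason.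

Each of those claims has to be tested. Before any figure can be trusted, its basis has to be stated. Barriers are counted from the minimum at the reactant end of the path; unless something else is named they are given in electronic energy, in the gas phase, at B3LYP-D3(BJ)/def2-SVP. A term such as bond order needs its definition too. The bond orders are of Wiberg's kind, in the IAO basis.

Now to the molecule. The bonds to watch are those between S2 and its two carbons. Where do they stand close to the start of the stretch, and what is the energy there? At 3% of the stretch of the path in which the bonds change the electronic energy at B3LYP-D3(BJ)/def2-SVP in the gas phase is 5.3 kcal/mol above the minimum at the reactant end of the path, with C6-S2 at 1.90 Å (bond order 0.69), C5-S2 at 1.87 Å (0.70). Keep those two lengths in mind.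

The next thing to ask is whether the path has one barrier to cross or several. The blind forecast that the path would run in one stage holds: the path runs in one stage. Where on the stretch does the top lie? The transition state lies at 49% of the stretch of the path in which the bonds change. As to that position, the blind forecast that the transition state would be central holds: judged by how far the bond changes have come, the transition state is central.

How much energy does it take to reach that top? The calculation gives a barrier of 19.5 kcal/mol in electronic energy above the minimum at the reactant end of the path at B3LYP-D3(BJ)/def2-SVP in the gas phase. Beside it stands a barrier of 34.0 kcal/mol in electronic energy above the minimum at the reactant end of the path at ωB97M-V/def2-TZVP//B3LYP-D3(BJ)/def2-SVP in the gas phase. On the height, the blind forecast of 35.0 kcal/mol for the barrier in electronic energy above the minimum at the reactant end of the path at B3LYP-D3(BJ)/def2-SVP in the gas phase was 15.5 kcal/mol too high.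

A barrier says nothing about the two bonds one by one, so they need a separate look. Do they change at one moment, or one after the other? Each has a midpoint of change to be located. C6-S2 is half changed at 43% of the stretch of the path in which the bonds change, and C5-S2 is half changed at 50% of that stretch. For the sequence of these two bonds, the blind forecast that C5-S2 would change before C6-S2 along the path has the numbers leaning against it: they put C6-S2 ahead, though not by enough on every measure for a firm call.

What remains is the molecule at the midpoint of the stretch. How far apart do S2 and its two carbons stand there? At 50% of the stretch of the path in which the bonds change the electronic energy at B3LYP-D3(BJ)/def2-SVP in the gas phase is 19.5 kcal/mol above the minimum at the reactant end of the path, with C6-S2 at 2.40 Å (bond order 0.30), C5-S2 at 2.23 Å (0.39). At 50% of that stretch the path is not yet at its end: the energy there lies 20.0 kcal/mol above the minimum at the product end of the path. The step has a -0.5 kcal/mol reaction energy in electronic energy between the minima at the two ends of the path at B3LYP-D3(BJ)/def2-SVP in the gas phase. The def2-SVP basis is too small for the bonds of oxidised sulfur. This step's reaction energy is better taken from ωB97M-V/def2-TZVP, which on the same geometries gives +12.2 kcal/mol. In electronic energy the step is therefore uphill, not downhill.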